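In `C/[N:9]=[CH:3]/[CH:4]=[CH:6]\[O:1][C:5](=O)c1cccc(F)c1>>C[N:9](/[CH:3]=[CH:4]\[CH:6]=[O:1])[C:5](=O)c1cccc(F)c1`, N9-C5 forms. In the same step, O1-C5 breaks. As drawn, from left to right, this step is a 1,5-shift of an acyl group from oxygen to nitrogen.

The group that moves is built around C5, which carries a carbonyl oxygen and an aromatic ring. That ring bears one fluorine, meta to the carbon that carries C5. As drawn, C5 keeps its carbonyl oxygen and its aromatic ring on both sides of the arrow. Its remaining partner is O1 on the left and N9 on the right.

The reactant is an enol ester: O1 links C5 to C6, a vinylic carbon. C6 bears one hydrogen and is double-bonded to C4. C4 carries one hydrogen and is joined by a single bond to C3. C3 bears one hydrogen and is double-bonded to N9, an imine nitrogen whose other substituent is a methyl group. The labelled chain runs N9, C3, C4, C6, O1, and C5 sits on its oxygen end in the reactant. As drawn, C3 and O1 stand cis across C4-C6, and the methyl group and C4 stand trans across N9-C3.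

The product is a tertiary amide with C5 on the nitrogen end of the same chain. N9 carries three carbon substituents: the methyl group, C5 and C3. C3 and C4 make up an alkene with one hydrogen on each, and N9 and C6 stand cis across C3-C4 as drawn. C6 bears one hydrogen and is an aldehyde carbon, with O1 as its carbonyl oxygen. Neither the methyl group nor the fluorine takes part in any bond change, and each hydrogen stays on its carbon.

Along the chain the drawing exchanges single and double bonds: N9-C3 drops to a single bond, C3-C4 rises to a double bond, C4-C6 drops to a single bond and C6-O1 rises to a double bond.

Counted from the minimum at the reactant end of the path, the energies are electronic, at B3LYP-D3(BJ)/def2-SVP in the gas phase; how far a bond has come is measured by the share made of its change in Wiberg bond order from end to end of the path. The step has a barrier of 8.0 kcal/mol and a reaction energy of -5.5 kcal/mol. The saddle point has N9-C5 at 1.83 Å (bond order 0.47) and O1-C5 at 1.54 Å (bond order 0.70). There the two forming and breaking bonds have come 37% of their way on the mean; in its class, 35 steps computed alike, the median is 37% and eight of ten lie between 31% and 41%: this step lies inside that span. These steps split at their median reaction energy, -6.4 kcal/mol: the more downhill half has its saddle points at a median of 35%, the other half at 37%: in this class the bonds have come less far at the saddle points of the more downhill steps; this step is of the less downhill half. Three classes computed alike, in the order of their median reaction energies, each with that median and with the median of how far the bonds have come at its saddle points: a 1,3-dipolar cycloaddition of a nitrone to an alkyne, 258 steps: -43.2 kcal/mol, 31%; a 1,3-dipolar cycloaddition of a nitrile oxide to a carbonyl group, 72 steps: -27.9 kcal/mol, 30%; this step's class, 35 steps: -6.4 kcal/mol, 37%. In this step's class the bonds have come within 6 points of the class's median in eight of ten or more of the steps: so much to allow for on a next step of the class; less far the more downhill that next step is.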